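The bonds to be made in `[CH:1]#[N+:2][S-:4].CO[C:3]1=[CH:6]CCC1=O>>CO[C@:3]12C(=O)CC[C@H:6]1[CH:1]=[N:2][S:4]2` are C1-C6 and S4-C3, and no bond has to be broken outright. The step drawn here, read from left to right, is a 1,3-dipolar cycloaddition of a nitrile sulfide to an alkene. The nitrile sulfide `[CH:1]#[N+:2][S-:4]` is an open chain of three heavy atoms. C1 carries one hydrogen and is triple-bonded to N2; N2 carries a formal positive charge and a single bond to S4, and S4 carries a formal negative charge and has no other neighbour. The alkene `CO[C:3]1=[CH:6]CCC1=O` is a cyclopentenone: a five-membered carbon ring whose double bond lies between C3 and C6. C3 carries a methoxy group and is bonded directly to the ring's carbonyl carbon, so it bears no hydrogen. C6 carries one hydrogen and is bonded to one of the two methylene groups that complete the ring. The two ends of the chain pair with the two alkene carbons: the carbon end, C1, bonds to C6, and the sulfur end, S4, bonds to C3. In the same step C1-N2 drops to a double bond, and C6-C3 drops to a single bond. The carbonyl group and the methylene groups stand outside these changes, as does the methoxy group on C3. New in the product `CO[C@@:3]12[S:4][N:2]=[CH:1][C@@H:6]1CCC2=O` is a five-membered ring of C3, C6, C1, N2 and S4, fused to the cyclopentanone ring through C6-C3 and carrying no formal charge. C3 now bears S4 beside its methoxy group, C6 bears C1 beside its hydrogen, and both are drawn as stereocentres. Geometries from B3LYP-D3(BJ)/def2-SVP; on them electronic energies in the gas phase, barriers from the complex of the two partners. Counted from the separated molecules this step's barrier at B3LYP-D3(BJ)/def2-SVP is negative, -0.3 kcal/mol: the two first bind to a complex 6.6 kcal/mol below them, and the saddle point still lies below where they started; so the barriers here count from that complex. The depth of the complex is no sharp number here: in a double-zeta basis close partners borrow each other's basis functions, and that lowers both the complex and the transition state by a few kcal/mol against the separated molecules. This step's barrier reads 6.3 kcal/mol at B3LYP-D3(BJ)/def2-SVP and 7.7 kcal/mol at B3LYP-D3(BJ)/def2-TZVP, a move by +1.4 kcal/mol. Among the 667 steps of its class computed alike the median move is +0.7 kcal/mol; between +0.1 kcal/mol and +1.1 kcal/mol lie eight of ten: this step lies over the upper end of that span. What to allow for on a next step of this class computed alike: 0.6 kcal/mol around the barrier at B3LYP-D3(BJ)/def2-SVP with the class's median added, as in eight of ten or more of these steps. This step's own sum, 7.0 kcal/mol, misses its barrier at B3LYP-D3(BJ)/def2-TZVP by 0.7 kcal/mol: more than the allowance; without the median added the miss is 1.4 kcal/mol; this step is one of the 667 steps counted.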